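Faced with `COC[CH2:7][OH:6].CCC/[CH:1]=[N:5]/C>>COC[CH:7]=[O:6].CCC[CH2:1][NH:5]C`, the forecaster thought that no acid, base or metal was there to help either molecule along. As drawn, from left to right, this step is an uncatalysed transfer of two hydrogens from an alcohol to an imine. Partner A is `COC[CH2:7][OH:6]`, which bears H6, O6, C7 and H7, and partner B is `CCC/[CH:1]=[N:5]/C`, which bears C1 and N5.

The drawing can be read directly. H7 leaves C7 and goes to C1, and H6 leaves O6 and goes to N5, so two bonds form and two break. C7-O6 rises to a double bond and C1-N5 drops to a single bond. C7 carries the methoxymethyl group, C1 carries a propyl chain, and N5 carries a methyl group.

The forecaster reasoned that the reacting atoms alone would have to carry the whole shift of charge, and it argued that this would count against the step. The forecaster judged that the methoxymethyl group would slightly oppose hydride character at H7 and positive charge at C7. The propyl and methyl groups should make the imine a mild hydride acceptor at best. The forecaster expected nothing in either partner to steady the charge building at C7 and N5, and it concluded what figure the barrier should have. The forecaster assumed that trading an alcohol and an imine for an aldehyde and an amine would come close to breaking even, and it concluded that the transition state should be central. The forecaster expected H6 to trail H7 slightly: O6-H6 should stretch only modestly, and H6-N5 should still be long.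

Before any climb, the orbitals of the two partners can be set side by side. Partner A has the HOMO of partner A at -7.1 eV at B3LYP-D3(BJ)/def2-SVP and the LUMO of partner A at 1.2 eV at B3LYP-D3(BJ)/def2-SVP. Partner B has the HOMO of partner B at -6.7 eV at B3LYP-D3(BJ)/def2-SVP and the LUMO of partner B at 0.0 eV at B3LYP-D3(BJ)/def2-SVP. The gap from the HOMO of partner B to the LUMO of partner A at B3LYP-D3(BJ)/def2-SVP, 7.9 eV, is larger than the gap from the HOMO of partner A to the LUMO of partner B at B3LYP-D3(BJ)/def2-SVP, 7.2 eV.

Now for the height of the pass. What follows is electronic energy at ωB97M-V/def2-TZVP on geometries from B3LYP-D3(BJ)/def2-SVP in the gas phase, with each barrier counted from the separated molecules, wherever nothing else is named. The calculation finds a barrier of 29.7 kcal/mol at ωB97M-V/def2-TZVP//B3LYP-D3(BJ)/def2-SVP in the gas phase, in electronic energy, above the separated molecules. The blind forecast of 38.0 kcal/mol for the barrier in electronic energy above the separated molecules at ωB97M-V/def2-TZVP//B3LYP-D3(BJ)/def2-SVP in the gas phase was 8.3 kcal/mol too high. The step as a whole comes with a 0.9 kcal/mol reaction energy at ωB97M-V/def2-TZVP//B3LYP-D3(BJ)/def2-SVP in the gas phase, in electronic energy, between the separate, relaxed molecules of the two sides.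

A chemist next wants to see the top of the pass itself. The path has a single stage, and the saddle point has a single imaginary frequency of 968i cm-1. Look at that mode bond by bond. Of the stretching of the four forming and breaking bonds in the imaginary mode, O6-H6 makes up 38%, and of the stretching of the four forming and breaking bonds in the imaginary mode, H6-N5 makes up 16%. Of the stretching of the four forming and breaking bonds in the imaginary mode, H7-C1 makes up 27%, and of the stretching of the four forming and breaking bonds in the imaginary mode, H7-C7 makes up 18%.

The hydroxyl hydrogen H6 comes up now. Its bond to oxygen starts from an O6-H6 distance of 0.98 Å at the reactant end of the path and reaches an O6-H6 distance of 1.39 Å at the transition state. The forecast of 1.18 Å for O6-H6 was 0.21 Å too short. On the nitrogen side, the amine has an H6-N5 distance of 1.02 Å at the product end of the path, and the saddle point has an H6-N5 distance of 1.13 Å at the transition state. The forecast of 1.30 Å for H6-N5 was 0.17 Å too long.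

H7 is the other traveller. The bond it leaves starts from an H7-C7 distance of 1.11 Å at the reactant end of the path. The optimised structure has an H7-C7 distance of 1.26 Å at the transition state and an H7-C1 distance of 1.53 Å. The new bond to C1 comes out with an H7-C1 distance of 1.12 Å at the product end of the path.

How far has each bond come in terms of its electrons? The charges are IAO charges and the bond orders are of Wiberg's kind, in the IAO basis, at B3LYP-D3(BJ)/def2-SVP. Around H6 the structure shows an O6-H6 bond order of 0.27 at the transition state and an H6-N5 bond order of 0.62. Around H7 it shows an H7-C7 bond order of 0.60 and an H7-C1 bond order of 0.32. The bonds between the heavy atoms show a C7-O6 bond order of 1.29 and a C1-N5 bond order of 1.41. For the bonds to H6, O6-H6 stands at 66% of its change in bond order, and H6-N5 stands at 65% of its change in bond order. For the bonds to H7, H7-C7 stands at 37% of its change in bond order, and H7-C1 stands at 34% of its change in bond order. The forecast that H6 would trail H7 does not hold: H6 is ahead. On average the four forming and breaking bonds stand at 51% of their change in bond order. The blind forecast that the transition state would be central holds: the transition state is central.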